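The reactant end of the path holds a saturated nitroalkane, `[O:5]=[N+:8]([O-:3])[C:1]1(C2CCC2)CC[CH2:7]1`. Two four-membered carbon rings make up its skeleton, joined by a single carbon-carbon bond. One carbon of one ring bears no hydrogen: it carries the nitro group and the other ring as its substituents. In the labelled drawing this carbon is C1, the nitrogen of the nitro group is N8, and the two oxygens are O5 and O3, with the formal positive charge on N8 and the formal negative charge on O3. C7 is a ring methylene carbon bonded directly to C1, and H7 is one of its two hydrogens. The atoms H7, C7, C1, N8 and O3 thus form a chain in the drawing, with H7 at one end and O3 at the other.

The step as drawn is `C1CC([C:1]2([N+:8](=[O:5])[O-:3])CC[CH2:7]2)C1>>[O:5]=[N:8][OH:3].C1CC([C:1]2=[CH:7]CC2)C1`. The step drawn here, read from left to right, is a five-centre loss of nitrous acid from a nitroalkane. Three bonds are drawn to change: H7-O3 forms, H7-C7 breaks and C1-N8 breaks. C7-C1 rises to a double bond, which gives the cyclobutene `[CH:7]1=[C:1](C2CCC2)CC1`, with the second ring still attached at C1. The other fragment, `[O:5]=[N:8][OH:3]`, holds N8, O5, O3 and H7.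

The path has a single stage. The setting, unless another is named: electronic energy, B3LYP-D3(BJ)/def2-SVP, the gas phase, with a barrier measured from the minimum at the reactant end of the path. The charges are IAO charges and the bond orders are of Wiberg's kind, in the IAO basis. The atoms to watch along the stretch are H7, with its two partners C7 and O3, and the pair C1 and N8. Once 25% of the stretch of the path in which the bonds change lies behind, the electronic energy at B3LYP-D3(BJ)/def2-SVP in the gas phase has come to 19.5 kcal/mol above the minimum at the reactant end of the path; H7-O3 measures 2.08 Å (bond order 0.02), H7-C7 measures 1.10 Å (0.91), C1-N8 measures 1.92 Å (0.60).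

Where does the transition state lie? The transition state comes at 80% of the stretch of the path in which the bonds change. In the calculation, the saddle point carries a 46.9 kcal/mol barrier at B3LYP-D3(BJ)/def2-SVP in the gas phase, in electronic energy, above the minimum at the reactant end of the path, and beside it stands a 49.5 kcal/mol barrier at ωB97M-V/def2-TZVP//B3LYP-D3(BJ)/def2-SVP in the gas phase, in electronic energy, above the minimum at the reactant end of the path. How do the two bonds at H7 compare there? At the transition state, H7-C7 and H7-O3 are about equally far along. How far have the three forming and breaking bonds come at that saddle point? The three forming and breaking bonds have made 62% of their change in bond order at the transition state, on average: by that measure (under 40% early, over 60% late) it is late; where it lies on the way, in per cent of the stretch, is another measure. Do H7-C7 and H7-O3 change one after the other, or in concert, over the whole stretch? Along the path H7-C7 and H7-O3 change together.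

The bonds to look at next are H7-O3, H7-C7 and C1-N8. Once 97% of the stretch of the path in which the bonds change lies behind, the electronic energy at B3LYP-D3(BJ)/def2-SVP in the gas phase has come to 36.8 kcal/mol above the minimum at the reactant end of the path; H7-O3 measures 1.00 Å (bond order 0.73), H7-C7 measures 1.77 Å (0.09), C1-N8 measures 2.39 Å (0.05). The point at 97% of that stretch is not the path's end: its energy stands 13.0 kcal/mol above the minimum at the product end of the path. The step has a 23.8 kcal/mol reaction energy at B3LYP-D3(BJ)/def2-SVP in the gas phase, in electronic energy, between the minima at the two ends of the path.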